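`CC[C@@H:1]1[CH2:2][C:6](C(F)(F)F)=[N:4]1`

The reactant is a four-membered ring with one double bond in it, and the first job is to see what hangs where. C1 carries an ethyl group and one hydrogen. C2 is a bare methylene. C6 carries the trifluoromethyl group and is double-bonded to N4, and N4 closes the ring through its single bond to C1. So the ethyl group and the trifluoromethyl group stand on the two carbons that flank nitrogen, and the methylene links those same two carbons on the other side.

The reaction as drawn is `CC[C@@H:1]1[CH2:2][C:6](C(F)(F)F)=[N:4]1>>CC/[CH:1]=[N:4]/[C:6](C(F)(F)F)=[CH2:2]`.

Compare the two sides atom by atom. C2-C1 breaks and the ring is gone. C2-C6 rises to a double bond, N4-C1 rises to a double bond, and C6-N4 drops to a single bond. The product is an open chain: the ethyl group and a hydrogen on C1, then nitrogen, then C6 with the trifluoromethyl group, and C2 now a methylene end.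

As drawn, from left to right, this step is a four-electron ring opening of a 1-azetine.

Anyone planning to handle this ring will want a number for that opening, and the questions come quickly. How high is the barrier? From which starting point is it counted? How far does the figure move when the method changes while the structures stay put? And where does the step end up?

One convention comes before any number: what follows is electronic energy at ωB97M-V/def2-TZVP on geometries from B3LYP-D3(BJ)/def2-SVP in the gas phase wherever nothing else is named, with each barrier counted from the reactant at its lowest located minimum.

For this ring opening, the calculation arrives at a barrier of 34.2 kcal/mol in electronic energy above the reactant at its lowest located minimum at ωB97M-V/def2-TZVP//B3LYP-D3(BJ)/def2-SVP in the gas phase.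

A barrier is always a distance from some zero, and this path offers a second one, the minimum at its own reactant end. Counted from there, the same saddle point carries a barrier of 33.6 kcal/mol in electronic energy above the minimum at the reactant end of the path at ωB97M-V/def2-TZVP//B3LYP-D3(BJ)/def2-SVP in the gas phase.

Now hold the structures fixed and swap the method. Side by side, the barrier in electronic energy above the reactant at its lowest located minimum in the gas phase, always with the saddle point and the minima on both sides as optimised at B3LYP-D3(BJ)/def2-SVP, comes to 31.1 kcal/mol at B3LYP-D3(BJ)/def2-SVP, 34.0 kcal/mol at M06-2X/6-311+G(d,p), 33.3 kcal/mol at PBE0-D3(BJ)/def2-TZVP, 36.1 kcal/mol at ωB97X-D/def2-SVP and 34.2 kcal/mol at ωB97M-V/def2-TZVP.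

Each of these can also be set against the method that supplied the geometries. Take the three shifts one at a time. For the first, in electronic energy in the gas phase, the change from B3LYP-D3(BJ)/def2-SVP to M06-2X/6-311+G(d,p)//B3LYP-D3(BJ)/def2-SVP raises the barrier, counted from the reactant at its lowest located minimum, by 2.9 kcal/mol. For the second, in electronic energy in the gas phase, the change from B3LYP-D3(BJ)/def2-SVP to PBE0-D3(BJ)/def2-TZVP//B3LYP-D3(BJ)/def2-SVP raises the barrier, counted from the reactant at its lowest located minimum, by 2.2 kcal/mol. For the third, in electronic energy in the gas phase, the change from B3LYP-D3(BJ)/def2-SVP to ωB97X-D/def2-SVP//B3LYP-D3(BJ)/def2-SVP raises the barrier, counted from the reactant at its lowest located minimum, by 5.0 kcal/mol.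

That leaves the open chain at the far end of the path. The step has a reaction energy of -6.6 kcal/mol in electronic energy between the minima at the two ends of the path at ωB97M-V/def2-TZVP//B3LYP-D3(BJ)/def2-SVP in the gas phase. The geometry's own method gives a reaction energy of -10.6 kcal/mol in electronic energy between the minima at the two ends of the path at B3LYP-D3(BJ)/def2-SVP in the gas phase.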